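Let us put the step on the board: `Clc1ccccc1[N:1]=[N+:2]=[N-:6].c1cc([C:7]#[CH:9])co1>>Clc1ccccc1-[n:1]1[n:2][n:6][c:7](-c2ccoc2)[cH:9]1`. Two bonds have to be made, N1-C9 and N6-C7, and none is drawn as breaking. N1 is the nitrogen attached to the chlorinated benzene ring. N6 is the terminal nitrogen of the azide and carries the formal negative charge, while N2, between the two, carries the formal positive charge. On the other partner, C7 bears the furan ring, C9 bears the hydrogen, and a triple bond joins them. Now we look across the arrow. The product carries a new five-membered ring, with the chlorinated benzene ring on one of its nitrogens and the furan ring on one of its carbons. The chlorine and the furan oxygen keep their bonds as drawn.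

The step drawn here, read from left to right, is a 1,3-dipolar cycloaddition of an azide to an alkyne.

Between the two ends of the arrow lies a saddle point, and we want to write a height next to it. That height can be quoted as several different numbers, all of them correct, so we need to be careful about what we mean by "the barrier". How high is this saddle point? And how much does its height change when we keep the structures and change only the way we compute the energy?

Let us fix our convention on the board: unless the sentence names something else, read every energy as electronic energy at ωB97M-V/def2-TZVP on geometries from B3LYP-D3(BJ)/def2-SVP in the gas phase and every barrier as measured from the separated molecules. With that agreed, the calculation assigns the step a barrier that comes to 18.0 kcal/mol in electronic energy above the separated molecules at ωB97M-V/def2-TZVP//B3LYP-D3(BJ)/def2-SVP in the gas phase.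

That is one entry in a row, so let us write out the whole row. Keeping the structures of the saddle point and of the minima on both sides as B3LYP-D3(BJ)/def2-SVP gave them, the barrier in electronic energy above the separated molecules in the gas phase is 13.0 kcal/mol at B3LYP-D3(BJ)/def2-SVP, 16.0 kcal/mol at B3LYP-D3(BJ)/def2-TZVP, 20.9 kcal/mol at M06-2X/def2-TZVP, 15.3 kcal/mol at PBE0-D3(BJ)/def2-TZVP and 18.0 kcal/mol at ωB97M-V/def2-TZVP.

We take the leftmost entry of that row as our reference and read three of the others against it, one at a time. To begin with, going from B3LYP-D3(BJ)/def2-SVP to B3LYP-D3(BJ)/def2-TZVP//B3LYP-D3(BJ)/def2-SVP, in electronic energy in the gas phase, raises the barrier, counted from the separated molecules, by 3.0 kcal/mol. Next, going from B3LYP-D3(BJ)/def2-SVP to M06-2X/def2-TZVP//B3LYP-D3(BJ)/def2-SVP, in electronic energy in the gas phase, raises the barrier, counted from the separated molecules, by 7.9 kcal/mol. And for the third, going from B3LYP-D3(BJ)/def2-SVP to PBE0-D3(BJ)/def2-TZVP//B3LYP-D3(BJ)/def2-SVP, in electronic energy in the gas phase, raises the barrier, counted from the separated molecules, by 2.3 kcal/mol.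

That leaves the right-hand end of the arrow, the ring we drew at the start. The path ends with a reaction energy of -64.5 kcal/mol in electronic energy between the minima at the two ends of the path at B3LYP-D3(BJ)/def2-SVP in the gas phase. The calculation also reaches a reaction energy of -68.1 kcal/mol in electronic energy between the minima at the two ends of the path at ωB97M-V/def2-TZVP//B3LYP-D3(BJ)/def2-SVP in the gas phase.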